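`CC(=O)[N-:1][N+:4](C)=[CH2:9].CS[C:5]#[CH:8]`

An acetyl group sits on N1 of `[CH2:9]=[N+:4](C)[N-:1]C(C)=O`, a methyl group sits on N4, and C9 is a methylene end with two hydrogens. In `[CH:8]#[C:5]SC` a methylthio group sits on C5, and C8 carries one hydrogen. The reaction as drawn is `CC(=O)[N-:1][N+:4](C)=[CH2:9].CS[C:5]#[CH:8]>>CS[C:5]1=[CH:8][CH2:9][N:4](C)[N:1]1C(C)=O`.

The step drawn here, read from left to right, is a 1,3-dipolar cycloaddition of an azomethine imine to an alkyne.

Which atoms of the azomethine imine react? The chain of N1, N4 and C9 is the reacting unit. N1 carries the negative formal charge and is bonded to the carbonyl carbon of the acetyl group. N4 carries the positive formal charge and is joined to C9 by a double bond. C9 has no substituent apart from its two hydrogens.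

Which atoms of the alkyne react? C5 and C8, the two ends of the triple bond. The sulfur of the methylthio group is bonded directly to C5, and C8 is the terminal carbon.

Which bonds change? Two bonds form. C9-C8 is a new bond between the methylene end and the terminal alkyne carbon. N1-C5 is a new bond between the nitrogen with the acetyl group and the carbon with the methylthio group. In the same step, C9-N4 drops to a single bond and C8-C5 drops to a double bond.

What is new in the product? `CS[C:5]1=[CH:8][CH2:9][N:4](C)[N:1]1C(C)=O` holds a five-membered ring, closed by the two new bonds. Neither nitrogen carries a formal charge now, and C5 bears sulfur, N1 and C8.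

Electronic energies in the gas phase, barriers from the complex of the two partners; both levels on geometries from B3LYP-D3(BJ)/def2-SVP. The two molecules first bind to a complex that lies 8.5 kcal/mol below them at B3LYP-D3(BJ)/def2-SVP; from the separated molecules the saddle point stands at 1.4 kcal/mol: the barriers here count from the complex, where the climb starts. Keep basis-set superposition in mind: with a double-zeta basis, partners that sit close use each other's basis functions, so the complex and the saddle point both come out a few kcal/mol too low relative to the separated molecules.

Between B3LYP-D3(BJ)/def2-SVP and B3LYP-D3(BJ)/def2-TZVP this step's barrier moves by +1.3 kcal/mol: from 9.9 kcal/mol to 11.2 kcal/mol. Eight of ten of the 62 steps of its class computed alike show a move between +1.1 kcal/mol and +2.3 kcal/mol, with a median of +1.7 kcal/mol: this step lies inside that span. The barrier at B3LYP-D3(BJ)/def2-SVP with the class's median added came within 0.6 kcal/mol of the barrier at B3LYP-D3(BJ)/def2-TZVP in eight of ten or more of these steps: allow for as much on a next step of the class. This step's own sum, 11.6 kcal/mol, misses its barrier at B3LYP-D3(BJ)/def2-TZVP by 0.4 kcal/mol: within the allowance; without the median added the miss is 1.3 kcal/mol; this step is itself among the 62 steps counted.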